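In the drawn reaction `CCOC(=O)/[CH:9]=[S+:4]/[O-:1].CS[CH:2]=[CH2:7]>>CCOC(=O)[C@@H:9]1[S:4][O:1][CH2:7][C@H:2]1SC`, an ester group sits on C9, which is double-bonded to S4, and S4 in turn carries O1. As drawn, S4 bears a formal positive charge and O1 a formal negative charge. On the alkene, a methylthio group sits on C2, and C7 is a methylene end. As drawn, from left to right, this step is a 1,3-dipolar cycloaddition of a sulfine (a thiocarbonyl oxide) to an alkene. This sulfine has two forms, and this step starts from the one with the larger group on carbon across from the oxygen; its barrier and reaction energy count from that form alone. Partner A is `CCOC(=O)/[CH:9]=[S+:4]/[O-:1]`, which bears O1, S4 and C9, and partner B is `[CH2:7]=[CH:2]SC`, which bears C2 and C7.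

Comparing the two sides of the drawing, two bonds form, C9-C2 and O1-C7. C9-S4 drops to a single bond, and C2-C7 drops to a single bond. The product is a ring of five atoms, with the ester group and the methylthio group on neighbouring ring carbons. Several questions stay open. Do the bonds change in one stage or in several? How long are the new bonds at the saddle point, and how far has each come? Which partner gives electrons to the other? How high is the barrier, what does it cost to bend each partner into shape, and where does the step end?

Along the path the bonds change in one stage. The forming bonds stand at lengths of 2.41 Å for C9-C2 and 1.94 Å for O1-C7 at the transition state. The finished ring has C9-C2 at 1.54 Å at the product end of the path and O1-C7 at 1.42 Å. By bond order is meant the Wiberg bond order in the IAO basis, by charge the IAO charge, at B3LYP-D3(BJ)/def2-SVP. The new bonds carry a bond order of 0.31 for C9-C2 at the transition state and a bond order of 0.45 for O1-C7. Measured against the whole path, C9-C2 stands at 30% of its change in bond order, and O1-C7 stands at 46% of its change in bond order. The two forming bonds have made 38% of their change in bond order on average. Within the partners, the saddle point shows a bond order of 1.27 for C9-S4, a bond order of 1.44 for C2-C7 and a bond order of 1.11 for S4-O1. Where does this place the saddle point between the two ends of the path? The transition state is early.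

Which partner supplies the electrons at this point? Partner B has given up 0.20 e of charge at the transition state, and partner A has taken up 0.20 e of charge at the transition state. The frontier orbitals of the separate partners give a second view of the same question: the gap from the HOMO of partner B to the LUMO of partner A at B3LYP-D3(BJ)/def2-SVP, 2.6 eV, is smaller than the gap from the HOMO of partner A to the LUMO of partner B at B3LYP-D3(BJ)/def2-SVP, 7.6 eV.

That leaves the energies of the step. Energies are given in free energy (harmonic, 1 M) at PBE0-D3(BJ)/def2-TZVP//B3LYP-D3(BJ)/def2-SVP in the gas phase and a barrier is counted from the complex of the two partners, unless something else is named. The transition state computed for this step is the exo one; the endo one lies lower in energy. The calculation gives a barrier of 25.8 kcal/mol above the complex of the two partners, in free energy (harmonic, 1 M) at PBE0-D3(BJ)/def2-TZVP//B3LYP-D3(BJ)/def2-SVP in the gas phase. What does it cost, in electronic energy, to bend each partner into shape? The 14.0 kcal/mol of electronic energy to distort partner A, the 8.6 kcal/mol of electronic energy to distort partner B and the electronic interaction energy of -14.7 kcal/mol between them add up to the barrier of 7.9 kcal/mol in electronic energy above the separated molecules at B3LYP-D3(BJ)/def2-SVP in the gas phase. The step ends with a reaction energy of -22.5 kcal/mol between the minima at the two ends of the path, in free energy (harmonic, 1 M) at PBE0-D3(BJ)/def2-TZVP//B3LYP-D3(BJ)/def2-SVP in the gas phase.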